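`C/[N:8]=[N+:4](\C)[N-:9]C(=O)C(F)F.CO[C:6]#[CH:7]>>CO[C:6]1=[CH:7][N:8](C)[N:4](C)[N:9]1C(=O)C(F)F`

`C/[N:8]=[N+:4](\C)[N-:9]C(=O)C(F)F.C[C:6]#[CH:7]>>C[N:8]1[N:4](C)[N:9](C(=O)C(F)F)[C:6](C)=[CH:7]1`

As drawn, from left to right, either reaction is a 1,3-dipolar cycloaddition of an azimine to an alkyne.

Same in both: the azimine, a chain of three nitrogens, N8, N4 and N9. N8 carries a methyl group and is double-bonded to N4. N4 carries a methyl group too and has the formal plus charge. N9 has the formal minus charge and carries the difluoroacetyl group. The other partner is a terminal alkyne in both reactions: C7 bears a hydrogen, C6 bears the group that varies. Two bonds form, N8-C7 and N9-C6, and no bond is drawn as breaking. N8-N4 drops to a single bond, and the C7-C6 triple bond becomes a double bond. The one change is the group on C6. In the methoxy member, C6 carries an oxygen with a methyl group on it; in the methyl member, C6 carries a methyl carbon directly. In both, the group sits on an atom that gains a bond. Each product is a five-membered ring of C6, C7, N8, N4 and N9, with no formal charges, its three nitrogens in a row and the varied group on C6.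

Electronic energy and the level B3LYP-D3(BJ)/def2-SVP hold for every barrier here; the zero of both barriers is the separated molecules; two barriers that lie 1.0 kcal/mol or less apart count as too close to call; both media are asked on one set of geometries, optimised in the gas phase.

In the gas phase the calculation gives 3.1 kcal/mol for the methoxy member and 5.5 kcal/mol for the methyl member; the methoxy member's is the lower by 2.4 kcal/mol.

In a conductor-like polarizable continuum model of toluene, the methoxy member has a barrier of 7.0 kcal/mol and the methyl member one of 8.8 kcal/mol: the two lie 1.8 kcal/mol apart, and the methoxy member has the lower barrier.

The change from the gas phase to the conductor-like model of toluene moves the methoxy member's barrier by +3.9 kcal/mol and the methyl member's by +3.3 kcal/mol; the gap, the methyl member's barrier less the methoxy member's, goes from +2.4 kcal/mol to +1.8 kcal/mol: a move of 0.6 kcal/mol.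

Across 532 counted pairs of 359 reactions in this class, the sizes of the moves have these medians: 2.0 kcal/mol for a barrier, 0.6 kcal/mol for a gap; for eight of ten gaps the move is 1.2 kcal/mol or less; 355 of the pairs have a gap that is called in the gas phase: in the conductor-like model of toluene the order is kept in 325 of these, turned round in 2 and too close to call in 28; the count holds this pair too.

As for a further pair of this class, the estimate of the gap in the conductor-like model of toluene is the gap in the gas phase, to within 1.2 kcal/mol in eight cases of ten; the barriers themselves move at least twice as far: 2.0 kcal/mol in the median against 0.6 kcal/mol; none of these numbers says how accurate the continuum model is.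

For this pair the gap's move is 0.6 kcal/mol: within the 1.2 kcal/mol of eight in ten; the pair's order holds: the methoxy member has the lower barrier in the gas phase and in the conductor-like model of toluene.

How often such an estimate holds was counted on some computed cases of the class; for further cases it may hold less often.

The gas-phase barriers are better taken from ωB97M-V/def2-TZVP, which on the same geometries gives 11.6 kcal/mol for the methoxy member and 12.6 kcal/mol for the methyl member. By those values the two barriers are too close to rank. In toluene, by the same solvent shifts as above, they become 15.5 kcal/mol for the methoxy member and 15.9 kcal/mol for the methyl member, so there the two barriers are too close to rank.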